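What does it mean to quote "the barrier" of this step, when one saddle point can carry several numbers?

Let us begin with the drawing: `C/[CH:8]=[CH:3]\[CH:6]=[CH2:2].COC(OC)[CH:1]=[O:4]>>COC(OC)[C@H:1]1[C@H:8](C)[CH:3]=[CH:6][CH2:2][O:4]1`. C8 carries a methyl group, and C2 is a methylene end of the diene. C1 carries the dimethoxymethyl group and is doubly bonded to O4. C8-C1 and C2-O4 form, and a ring of six atoms closes. C8-C3, C6-C2 and C1-O4 drop to single bonds, and C3-C6 rises to a double bond.

As drawn, from left to right, this step is a hetero-Diels-Alder reaction of a diene with a heterodienophile.

What height should one expect from these structures? The forecaster reasoned that the strong carbonyl pi bond should make the oxygen end bond only reluctantly. It reasoned that the acetal group should help a little, but that the cis methyl group should make the reactive shape of the diene costly to reach. The forecaster concluded that the barrier should lie above those of all-carbon cases. For the whole step, the forecaster reasoned that losing the carbonyl pi bond should cost more than losing an alkene pi bond. It concluded that the step should release less energy than an all-carbon cycloaddition.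

Before any energy, we fix a convention. Unless something else is named, barriers are counted from the separated molecules and given in electronic energy, in the gas phase, at ωB97M-V/def2-TZVP//B3LYP-D3(BJ)/def2-SVP. The saddle point here is an endo one, and its reacting atoms form a ring of six atoms. In the calculation, the step has a barrier that comes to 26.0 kcal/mol above the separated molecules, in electronic energy at ωB97M-V/def2-TZVP//B3LYP-D3(BJ)/def2-SVP in the gas phase. The blind forecast of 26.0 kcal/mol for the barrier in electronic energy above the separated molecules at ωB97M-V/def2-TZVP//B3LYP-D3(BJ)/def2-SVP in the gas phase is exactly the calculated value and counts as a hit.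

Now ask where the count starts. The two partners also form a complex, and that complex offers a second zero. Counted from there, the same saddle point carries a barrier that comes to 28.6 kcal/mol above the complex of the two partners, in electronic energy at ωB97M-V/def2-TZVP//B3LYP-D3(BJ)/def2-SVP in the gas phase.

Next, look at the distance between the two zeros. Counted from the complex of the two partners the barrier in electronic energy at B3LYP-D3(BJ)/def2-SVP in the gas phase is 4.1 kcal/mol higher than counted from the separated molecules. Keep basis-set superposition in mind: with a double-zeta basis, partners that sit close use each other's basis functions, so the complex and the saddle point both come out a few kcal/mol too low relative to the separated molecules.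

Now keep the geometries and change the method. Side by side, the barrier in electronic energy above the separated molecules in the gas phase, always with the saddle point and the minima on both sides as optimised at B3LYP-D3(BJ)/def2-SVP, comes to 21.0 kcal/mol at B3LYP-D3(BJ)/def2-SVP, 29.7 kcal/mol at B3LYP/6-31G(d), 19.0 kcal/mol at PBE0-D3(BJ)/def2-SVP, 26.4 kcal/mol at ωB97X-D/6-311+G(d,p) and 26.0 kcal/mol at ωB97M-V/def2-TZVP. Each of three cases can also be read as a shift. For one, with B3LYP-D3(BJ)/def2-SVP as the reference, B3LYP/6-31G(d)//B3LYP-D3(BJ)/def2-SVP gives a barrier, counted from the separated molecules, that is 8.7 kcal/mol higher, in electronic energy in the gas phase. Next, with B3LYP-D3(BJ)/def2-SVP as the reference, PBE0-D3(BJ)/def2-SVP//B3LYP-D3(BJ)/def2-SVP gives a barrier, counted from the separated molecules, that is 2.0 kcal/mol lower, in electronic energy in the gas phase. Lastly, with B3LYP-D3(BJ)/def2-SVP as the reference, ωB97X-D/6-311+G(d,p)//B3LYP-D3(BJ)/def2-SVP gives a barrier, counted from the separated molecules, that is 5.4 kcal/mol higher, in electronic energy in the gas phase.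

The continuum models come at the end, two for each of two media. Here, the barrier, counted from the separated molecules, moves by 0.9 kcal/mol on the way from the gas phase into a conductor-like polarizable continuum model of acetonitrile, at B3LYP-D3(BJ)/def2-SVP, in electronic energy: the two values count as about the same, and the barrier, counted from the separated molecules, rises by 1.1 kcal/mol on the way from the gas phase into the SMD (solvation model based on density) continuum model of acetonitrile, at B3LYP-D3(BJ)/def2-SVP, in electronic energy. Then, the barrier, counted from the separated molecules, moves by 0.5 kcal/mol on the way from the gas phase into a conductor-like polarizable continuum model of toluene, at B3LYP-D3(BJ)/def2-SVP, in electronic energy: the two values count as about the same, and the barrier, counted from the separated molecules, moves by 0.9 kcal/mol on the way from the gas phase into the SMD (solvation model based on density) continuum model of toluene, at B3LYP-D3(BJ)/def2-SVP, in electronic energy: the two values count as about the same.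

Where does the step lead? The computed path ends on a reaction energy of -28.5 kcal/mol between the minima at the two ends of the path, in electronic energy at ωB97M-V/def2-TZVP//B3LYP-D3(BJ)/def2-SVP in the gas phase. A second level gives a reaction energy of -26.4 kcal/mol between the minima at the two ends of the path, in electronic energy at B3LYP-D3(BJ)/def2-SVP in the gas phase. The step also has a reaction energy of -31.1 kcal/mol between the separate, relaxed molecules of the two sides, in electronic energy at ωB97M-V/def2-TZVP//B3LYP-D3(BJ)/def2-SVP in the gas phase. The blind forecast of -20.0 kcal/mol for the reaction energy in electronic energy between the separate, relaxed molecules of the two sides at ωB97M-V/def2-TZVP//B3LYP-D3(BJ)/def2-SVP in the gas phase lies 11.1 kcal/mol over the calculated value.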